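The bonds that have to be made and broken are named by the atom labels of the reaction as drawn, `N#Cc1cccc(-c2ccc(-[c:5]3[n:1][s:2][c:7](=O)[o:3]3)cc2)c1>>N#Cc1cccc(-c2ccc([C:5]#[N+:1][S-:2])cc2)c1.O=[C:7]=[O:3]`. The step drawn here, read from left to right, is a loss of carbon dioxide from a 1,3,4-oxathiazol-2-one to a nitrile sulfide.

The reactant, `N#Cc1cccc(-c2ccc(-[c:5]3[n:1][s:2][c:7](=O)[o:3]3)cc2)c1`, is one neutral molecule built around a five-membered ring of C5, N1, S2, C7 and O3. A carbonyl oxygen stands on C7. C5 bears a benzene ring, and para to that link this ring carries a further benzene ring, whose cyano group stands meta to the bond between the two rings.

C5-O3 breaks, and S2-C7 breaks. Both are bonds of the five-membered ring, and their loss divides it into two fragments: one holds C5, N1 and S2, the other C7 and O3 with the carbonyl oxygen. Two molecules stand on the product side, and each is one of these fragments. No two atoms that lie apart in the reactant are joined in either product.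

The smaller product is carbon dioxide, `O=[C:7]=[O:3]`. In it, C7-O3 rises to a double bond, and C7 has two oxygen atoms as its only neighbours.

The other product is the nitrile sulfide, `N#Cc1cccc(-c2ccc([C:5]#[N+:1][S-:2])cc2)c1`. Its C5-N1 link, a ring bond in the reactant, is drawn as a triple bond, and C5 still bears the benzene ring. S2 stands at the end of the chain of C5, N1 and S2. N1 bears a formal positive charge and S2 a formal negative charge.

A single level serves throughout, B3LYP-D3(BJ)/def2-SVP in the gas phase, for geometries and harmonic frequencies too; each reaction energy is the difference between the separate, relaxed molecules of the two sides: what the product side has, less what the reactant side has; in this class one molecule becomes two; each species counts as an ideal gas at 1 atm, 298.15 K. In electronic energy the reaction energy is 14.6 kcal/mol, in free energy 0.5 kcal/mol: this step's correction comes to -14.1 kcal/mol. The entropy term alone comes to -12.8 kcal/mol: two molecules move and turn freely where one did, and what was vibration is now free motion; the rest of the correction, -1.3 kcal/mol, is zero-point energy and thermal enthalpy. Leaving the class aside and counting all 8,144 computed steps in which one molecule becomes two, none larger than 24 non-hydrogen atoms, the median correction is -15.1 kcal/mol, four in five from -17.1 kcal/mol to -13.3 kcal/mol; for a similar step of a class not counted here: take 15.1 kcal/mol off its electronic reaction energy; margin 2.0 kcal/mol. That margin comes from the steps counted, most of which lose a small molecule, and does not hold for every class: many steps that split a molecule take off about 18 kcal/mol. Set apart as this class, 261 counted steps show a median correction of -14.0 kcal/mol, with -14.4 kcal/mol to -13.8 kcal/mol for four in five; this step lies inside that range. For a further step of the class: take 14.0 kcal/mol off its electronic reaction energy to obtain the one in free energy; margin 0.4 kcal/mol (how far that range reaches from its median); both margins are on the correction between the two kinds of energy, neither on the level's own error. On this step, by the count of molecules alone, 14.6 kcal/mol less 15.1 kcal/mol gives -0.5 kcal/mol, 1.0 kcal/mol from the computed 0.5 kcal/mol: inside the count's margin of 2.0 kcal/mol. The class's rule yields 14.6 kcal/mol less 14.0 kcal/mol, that is 0.6 kcal/mol, and leaves 0.1 kcal/mol to the computed 0.5 kcal/mol: inside the class's margin of 0.4 kcal/mol; on this step the class's rule is the closer of the two.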